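Look at the drawing with me, and keep your eye on the groups at the reacting atoms: `O=C1CC[N+:8](=[CH2:4])[N-:2]1.COC(=O)C[C:3]#[CH:6]>>COC(=O)C[C:3]1=[CH:6][N:2]2C(=O)CC[N:8]2[CH2:4]1`. The step drawn here, read from left to right, is a 1,3-dipolar cycloaddition of an azomethine imine to an alkyne. Two molecules stand on the left and one on the right. What sits at the reacting atoms of the cyclic molecule? It is a five-membered ring, and N2 and N8 stand next to each other in it. N2 carries the formal negative charge and has a carbonyl group beside it. N8 carries the formal positive charge and holds C4, a methylene end outside the ring, by a double bond. And the other molecule? It is a terminal alkyne. C6 is the end carbon and bears a hydrogen, while C3 bears a methylene group that leads to a methyl ester group. What is new on the product side? C4-C3 forms at the substituted alkyne carbon, and N2-C6 forms at the terminal one. What is gone? The double bond C4-N8 drops to a single bond, and the triple bond C3-C6 drops to a double bond. The product has no formal charges. It is a single bicyclic molecule: C3, C6, N2, N8 and C4 make a new five-membered ring, which shares N2 and N8 with the ring that holds the carbonyl group. Throughout this class two molecules become one; the level is B3LYP-D3(BJ)/def2-SVP in the gas phase, for geometries and harmonic frequencies too; each reaction energy is the difference between the separate, relaxed molecules of the two sides: what the product side has, less what the reactant side has; each species counts as an ideal gas at 1 atm, 298.15 K. A correction of +18.3 kcal/mol leads from this step's reaction energy of -63.0 kcal/mol in electronic energy to -44.7 kcal/mol in free energy. By itself the entropy term is +14.7 kcal/mol: of two molecules' translation and rotation only one molecule's is left in the product; beside the entropy term stands +3.6 kcal/mol of zero-point energy and thermal enthalpy. Whatever the class, over 22,021 computed steps in which two molecules become one, the largest with 28 non-hydrogen atoms, the median of the corrections is +18.1 kcal/mol and four in five fall between +16.1 kcal/mol and +19.7 kcal/mol; where no class is known, add 18.1 kcal/mol to the electronic reaction energy and keep a margin of 2.0 kcal/mol. That count is mostly of cycloadditions, though, and a whole class of any kind can lie outside its margin, often at about 15 kcal/mol. The 137 steps counted for this class have their median correction at +18.1 kcal/mol, and four in five of the corrections lie between +16.6 kcal/mol and +19.4 kcal/mol; the step told here stands inside that range. For a further step of the class: add 18.1 kcal/mol to its electronic reaction energy to obtain the one in free energy; margin 1.5 kcal/mol (how far that range reaches from its median); the margins told here describe the correction's spread, not the reaction energy's accuracy. Here the rule by the count of molecules yields -44.9 kcal/mol and the calculation -44.7 kcal/mol: a gap of 0.2 kcal/mol, inside that rule's margin of 2.0 kcal/mol. The class's rule on this step: -63.0 kcal/mol plus 18.1 kcal/mol gives -44.9 kcal/mol, 0.2 kcal/mol from the computed -44.7 kcal/mol, inside the class's margin of 1.5 kcal/mol; the two estimates are equally close.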